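`COC(=O)O[C:4]1=[CH:3][CH:7]=[C:5](C)[CH2:8][S:9](=O)(=O)[CH2:10]1`

Two bonds have to be broken, C8-S9 and C10-S9, in the reaction `COC(=O)O[C:4]1=[CH:3][CH:7]=[C:5](C)[CH2:8][S:9](=O)(=O)[CH2:10]1>>COC(=O)O[C:4](/[CH:3]=[CH:7]\[C:5](C)=[CH2:8])=[CH2:10].O=[S:9]=O`. The step drawn here, read from left to right, is a cheletropic loss of sulfur dioxide from a 2,7-dihydrothiepine 1,1-dioxide to a hexa-1,3,5-triene whose middle double bond is cis along the chain. The reactant is a seven-membered ring of six carbon atoms and one sulfur atom. S9 carries two oxo oxygen atoms and is bonded to the two methylene carbons C8 and C10, one on each side of it. C10 is bonded to C4, which bears the methyl carbonate group through an oxygen atom and is double-bonded to C3. C3 and C7 each carry one hydrogen atom and are joined by a single bond as drawn. C7 is double-bonded to C5, which bears a methyl group and closes the ring through its bond to C8. Once both bonds to S9 are broken, the ring is open and S9 leaves with its two oxygen atoms as sulfur dioxide. In the open chain, C8-C5, C4-C10 and C7-C3 each rise to a double bond, and C5-C7 and C3-C4 each drop to a single bond. C8 and C10 now stand as the two terminal methylene carbons of the chain, and the new C7-C3 double bond carries C4 and C5 on the same side. Barriers from the reactant at its lowest located minimum, in electronic energy, in the gas phase, on geometries optimised at B3LYP-D3(BJ)/def2-SVP. This step's barrier reads 36.1 kcal/mol at M06-2X/def2-TZVP and 39.0 kcal/mol at ωB97M-V/def2-TZVP, a move by +2.9 kcal/mol. Of its class 109 steps are computed alike: for them that move has a median of +2.7 kcal/mol, and eight of ten lie between +2.5 kcal/mol and +3.0 kcal/mol: this step lies inside that span. What to allow for on a next step of this class computed alike: 0.3 kcal/mol around the barrier at M06-2X/def2-TZVP with the class's median added, as in eight of ten or more of these steps. This step's own barriers, 36.1 kcal/mol at M06-2X/def2-TZVP and 39.0 kcal/mol at ωB97M-V/def2-TZVP, differ by 2.9 kcal/mol; once the median is added the distance is 0.2 kcal/mol (the sum: 38.8 kcal/mol): within the allowance. This step belongs to the 109 steps counted.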